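To the forecaster, the first thought on seeing `N[c:3]1o[nH:8][c:4](=[O:5])[cH:1]1` beside `N[C:3]1([CH:1]=[C:4]=[O:5])O[NH:8]1` was that the ring nitrogen would have to migrate across the heterocycle. As drawn, the reactant is a five-membered ring in which N8 is bonded to the carbonyl carbon C4 and to the ring oxygen, and that oxygen is bonded in turn to C3, the carbon that bears the amino group. In the product N8 is attached to C3, so a three-membered ring of C3, the oxygen and N8 has appeared, while C1, C4 and O5 hang from C3 as a ketene chain. N8-C3 forms and N8-C4 breaks. The reacting atoms N8, C3, C1 and C4 make up a ring of four atoms at the transition state.

The forecaster reasoned that everything about the product would be costly. It thought that the delocalisation of the amino-substituted ring would be given up, that a small ring holding a weak nitrogen-oxygen bond would have to be built, and that the carbonyl group would have to become a ketene. The amino group was expected to help somewhat, since its lone pair should steady positive character building on C3 as the nitrogen approaches. The carbonyl oxygen was expected to take up charge as the old bond to nitrogen stretches. The forecaster judged that these effects would only moderate the cost, so it expected a barrier beyond what pericyclic reactions usually show. Because the step was expected to cost a great deal of energy overall, the forecaster inferred that the saddle point should look like the product. The new bond to C3 should then already be fairly short, and the forecaster pictured the breaking bond as stretched further than that.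

Geometry comes before energy. In the optimised reactant minimum the bond to be given up appears as N8-C4 measuring 1.44 Å at the reactant end of the path. At the saddle point the optimised structure has N8-C3 measuring 1.86 Å at the transition state, and the forecast of 1.85 Å for N8-C3 came out 0.01 Å too short, which counts as a hit. The product minimum, for reference, shows N8-C3 measuring 1.45 Å at the product end of the path. The other distance at the saddle point is N8-C4 measuring 2.18 Å at the transition state. On this second distance, the forecast of 1.95 Å for N8-C4 came out 0.23 Å too short.

How far each bond has changed is a question of bond order, and here the bond orders are of Wiberg's kind, in the IAO basis and the charges are IAO charges, at B3LYP-D3(BJ)/def2-SVP. By that count N8-C3 has covered 44% of the way to its product bond order at the transition state, whereas N8-C4 has covered 77% of the way to its product bond order. The calculation adds that the two forming and breaking bonds have made 60% of their change in bond order on average, and it assigns a synchronicity of 0.72 at the transition state. The path runs in one stage. As to where on the path the saddle point lies, the blind forecast that the transition state would be late holds: the saddle point is late.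

The energies remain, and for them a convention is needed: what follows is electronic energy at ωB97M-V/def2-TZVP on geometries from B3LYP-D3(BJ)/def2-SVP in the gas phase wherever nothing else is named, with each barrier counted from the minimum at the reactant end of the path. Between reactant and product the calculation finds a 42.8 kcal/mol reaction energy in electronic energy between the minima at the two ends of the path at ωB97M-V/def2-TZVP//B3LYP-D3(BJ)/def2-SVP in the gas phase. The choice of functional can be followed on fixed geometries: keeping the structures of the saddle point and of the minima on both sides as B3LYP-D3(BJ)/def2-SVP gave them, the barrier in electronic energy above the minimum at the reactant end of the path in the gas phase is 68.4 kcal/mol at B3LYP-D3(BJ)/def2-SVP, 68.3 kcal/mol at M06-2X/def2-TZVP and 66.8 kcal/mol at ωB97M-V/def2-TZVP. For the height of the barrier, the blind forecast of 55.0 kcal/mol for the barrier in electronic energy above the minimum at the reactant end of the path at ωB97M-V/def2-TZVP//B3LYP-D3(BJ)/def2-SVP in the gas phase came out 11.8 kcal/mol too low.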